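Start with the groups around the reacting atoms in `Clc1cccc([C:3]([C:2]2=[C:5]([CH3:1])CCC2)=[O:9])c1>>Clc1cccc(/[C:3](=[C:2]2\CCC[C:5]2=[CH2:1])[OH:9])c1`. C1 is a methyl carbon that sits on C5. C5 is joined by a double bond to C2, and both belong to the carbon ring. C2 carries the carbonyl carbon C3, O9 is the carbonyl oxygen, and C3 also bears the chlorophenyl ring. As drawn, one bond breaks and one forms: H1-C1 breaks and H1-O9 forms. The rest of the chain changes with them in the drawing. C1-C5 rises to a double bond, C2-C3 rises to a double bond, C5-C2 drops to a single bond and C3-O9 drops to a single bond. The step drawn here, read from left to right, is a [1,5] sigmatropic shift of hydrogen from a methyl group, cis to the carbonyl group, to the oxygen of an enone or enal, giving a dienol.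

The forecaster expected this shift to pass through a single saddle point, in one stage. The forecaster reasoned that the methyl hydrogen was only weakly acidic and the oxygen only a moderate base. It also reasoned that the hydrogen would have to travel between two atoms kept apart by the carbon chain, and it expected a costly barrier from all this. The forecaster thought the dienol would be less stable than the starting enone because a carbon-oxygen double bond would be traded for a carbon-carbon one. An uphill step should then place the transition state late, closer to the dienol. The forecaster concluded that H1-C1 should therefore change earlier along the path than H1-O9.

Now to the calculation. Unless the sentence names something else, read every energy as electronic energy at B3LYP-D3(BJ)/def2-SVP in the gas phase and every barrier as measured from the minimum at the reactant end of the path. By bond order is meant the Wiberg bond order in the IAO basis.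

The two bonds to watch are H1-C1 and H1-O9: at 25% of the stretch of the path in which the bonds change, the electronic energy at B3LYP-D3(BJ)/def2-SVP in the gas phase is 17.9 kcal/mol above the minimum at the reactant end of the path, with H1-O9 at 1.56 Å (bond order 0.14), H1-C1 at 1.15 Å (0.76).

Where does the transition state lie? The transition state comes at 44% of the stretch of the path in which the bonds change.

How high does the path go? The calculation gives a 30.5 kcal/mol barrier in electronic energy above the minimum at the reactant end of the path at ωB97M-V/def2-TZVP//B3LYP-D3(BJ)/def2-SVP in the gas phase. Next to it stands a 27.1 kcal/mol barrier in electronic energy above the minimum at the reactant end of the path at B3LYP-D3(BJ)/def2-SVP in the gas phase. The blind forecast of 38.0 kcal/mol for the barrier in electronic energy above the minimum at the reactant end of the path at B3LYP-D3(BJ)/def2-SVP in the gas phase proved 10.9 kcal/mol too high. The blind forecast that the transition state would be late does not hold: judged by how far the bond changes have come at the transition state, 53% on average (under 40% early, over 60% late), the transition state is central; the per cent of the stretch says where it lies on the way, which is another measure.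

Do the two bonds to H1 change together or one after the other? At the transition state, H1-C1 and H1-O9 are about equally far along. H1-C1 is half changed at 42% of the stretch of the path in which the bonds change, and H1-O9 is half changed at 43% of that stretch. As for the sequence, the blind forecast that H1-C1 would change before H1-O9 along the path stays open: the calculation does not settle it. Concerning the shape of the path, the forecast that the path would run in one stage holds: along the path the bonds change in one stage.

Then come H1-O9 and H1-C1 once more: at 97% of the stretch of the path in which the bonds change, the electronic energy at B3LYP-D3(BJ)/def2-SVP in the gas phase is 14.6 kcal/mol above the minimum at the reactant end of the path, with H1-O9 at 0.98 Å (bond order 0.77), H1-C1 at 1.88 Å (0.07).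

The point at 97% of that stretch is not the path's end: its energy stands 3.5 kcal/mol above the minimum at the product end of the path. The step has a reaction energy that comes to 11.1 kcal/mol in electronic energy between the minima at the two ends of the path at B3LYP-D3(BJ)/def2-SVP in the gas phase.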